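Which bonds have to be made and broken on the way across `C[N:3]([C:8](C(F)(F)F)=[O:7])[Si:4](C)(C)C>>C/[N:3]=[C:8](\C(F)(F)F)[O:7][Si:4](C)(C)C`? Start with the silicon. On the left, Si4 is bonded to N3; on the right, it is bonded to O7. Si4-O7 forms and Si4-N3 breaks: that is one bond made and one bond broken, and you can count them off the drawing.

What does that do to the rest of the skeleton? Take the left structure. N3 carries three neighbours: a methyl group, Si4 and C8. C8 carries the trifluoromethyl group and is double-bonded to O7. Now take the right structure. N3 has lost the silicon and keeps its methyl group, and its link to C8 is drawn double. O7 has two single bonds, one to C8 and one to Si4. So N3-C8 rises to a double bond and C8-O7 drops to a single bond. C8 has three neighbours on both sides: the trifluoromethyl group, N3 and O7.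

What stays untouched? The methyl group on N3, the trifluoromethyl group on C8 and the three methyl groups on Si4 appear on both sides, and no atom enters or leaves, so you are looking at two isomers. Neither structure bears a formal charge.

Where does the silicon have to travel? N3 and O7 are both bonded to C8 and have no bond to each other, so Si4 passes from one end of a three-atom chain, N3, C8, O7, to the other end.

How high is the barrier to that passage?

Energies are electronic, at B3LYP-D3(BJ)/def2-SVP; the barrier is counted from the minimum at the reactant end of the path; each number in a solvent rests on single points at the gas-phase geometries and is set against the gas phase; 0.5 kcal/mol or less counts as about the same. For the transfer of Si4 from N3 to O7, the calculation finds a barrier of 20.8 kcal/mol in the gas phase. For acetonitrile, the conductor-like model raises the barrier by 1.3 kcal/mol; SMD raises it by 1.0 kcal/mol. For toluene, the conductor-like model raises the barrier by 0.7 kcal/mol; SMD raises it by 0.5 kcal/mol: the second counts as about the same as in the gas phase. Of the two solvents in the conductor-like model, acetonitrile gives the higher barrier, by 0.6 kcal/mol. By charge is meant the IAO charge. The labelled atoms as drawn are N3, Si4, O7 and C8: Si4-O7 forms, Si4-N3 breaks, N3-C8 rises to a double bond and C8-O7 drops to a single bond. The labelled atoms bear about as much charge, whatever its sign, at the transition state as at the reactant end of the path. Of every 100 steps computed alike whose labelled atoms bear about as much charge, signs aside, at the transition state, acetonitrile in the conductor-like model lowers the barrier in 51, leaves it about the same in 33 and raises it in 16: this step is one of the 16 with the higher barrier; in SMD acetonitrile raises this step's barrier.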